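How far along its path does the saddle point of this step lie, and where does that place stand among the steps of its class?

At the reactant end of the path, before any bond has started to change, the two molecules stand as drawn on the left of this reaction: `CC/[CH:2]=[N+:3](/C)[O-:1].N#C[C:5](C#N)=[CH2:9]>>CC[C@@H:2]1[N:3](C)[O:1][CH2:9][C:5]1(C#N)C#N`. The step drawn here, read from left to right, is a 1,3-dipolar cycloaddition of a nitrone to an alkene.

The nitrone, `CC/[CH:2]=[N+:3](/C)[O-:1]`, offers a chain of three atoms: C2, N3 and O1. C2 is joined to N3 by a double bond, and N3 is joined to O1 by a single bond. As drawn, N3 carries a formal positive charge and O1 a formal negative one. C2 bears an ethyl group and one hydrogen, and N3 bears a methyl group.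

The alkene, `N#C[C:5](C#N)=[CH2:9]`, has its double bond between C5 and C9. C9 is a methylene end with two hydrogens, while C5 bears two cyano groups and no hydrogen. The two ends of this alkene thus differ as drawn, and the labels say which end meets which end of the nitrone: C5 goes to C2, and C9 goes to O1.

Two new bonds form in the step: C2-C5 between two carbons, and O1-C9 between oxygen and carbon. Two drawn double bonds change as well. C2-N3 drops to a single bond, and C5-C9 drops to a single bond. Nothing leaves: every atom of the two molecules ends up in the product, `CC[C@@H:2]1[N:3](C)[O:1][CH2:9][C:5]1(C#N)C#N`. The ethyl group, the methyl group and the two cyano groups stay on the atoms that bore them.

The product holds a five-membered ring of one nitrogen, one oxygen and three carbons. In that ring the oxygen is bonded to the nitrogen and to the former methylene carbon, and the carbon with the two cyano groups stands between the former methylene carbon and the carbon with the ethyl group. C2 now bears a hydrogen, the ethyl group, N3 and C5, and the product is drawn with one configuration at this centre. N3 keeps its methyl group, and in the drawn product neither N3 nor O1 carries a formal charge.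

How far a bond has come means the share that it has made of its change in Wiberg bond order between the path's two ends; energies are electronic, at B3LYP-D3(BJ)/def2-SVP, in the gas phase, counted from the complex of the two partners. 8.5 kcal/mol up to the saddle point, -11.0 kcal/mol from end to end of the path. At the saddle point C2-C5 measures 2.54 Å (bond order 0.21) and O1-C9 measures 1.65 Å (bond order 0.68). On the mean the two forming bonds have come 44% of their way at the saddle point; the 415 steps of its class computed alike show a median of 39%, eight of ten between 30% and 42%: this step lies over the upper end of that span. Up to a reaction energy of -20.9 kcal/mol, their median, these steps make up the more downhill half, with saddle points at a median of 37%; the other half at 41%: in this class the bonds have come less far at the saddle points of the more downhill steps; this step is of the less downhill half. Three classes, computed alike and ordered by their median reaction energies, each with that median and, behind it, the median of how far the bonds have come at its saddle points: a 1,3-dipolar cycloaddition of a nitrile oxide to an alkyne, 118 steps: -76.2 kcal/mol, 18%; this step's class, 415 steps: -20.9 kcal/mol, 39%; an azide-tetrazole ring closure, 382 steps: +0.9 kcal/mol, 36%. In this step's class the bonds have come within 9 points of the class's median in eight of ten or more of the steps: so much to allow for on a next step of the class; less far the more downhill that next step is. At the more reliable ωB97M-V/def2-TZVP the median reaction energy for the azide-tetrazole ring closure would be about -5 kcal/mol in place of +0.9 kcal/mol, so over half of the steps counted for it are downhill, not uphill.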